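The forecaster's first thought on seeing `CC(=O)[N-:4][N+:2](C)=[CH2:5].C/[CH:7]=[CH:8]\OC(F)(F)F>>CC(=O)[N:4]1[N:2](C)[CH2:5][C@H:8](OC(F)(F)F)[C@@H:7]1C` was that C5 would be the electrophilic end and N4 the nucleophilic end.

The step drawn here, read from left to right, is a 1,3-dipolar cycloaddition of an azomethine imine to an alkene.

Partner A is `[CH2:5]=[N+:2](C)[N-:4]C(C)=O`, which bears N2, N4 and C5, and partner B is `C/[CH:7]=[CH:8]\OC(F)(F)F`, which bears C7 and C8.

I read the drawing before I go any further. N4 carries the acetyl group. N2 carries a methyl group and a double bond to the methylene carbon C5. C7 carries a methyl group. C8 carries the trifluoromethoxy group. Two bonds must form, C5-C8 and N4-C7. C5-N2 drops to a single bond, and so does C8-C7. The product holds a ring of five atoms.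

Now I follow the forecaster's reasoning, one step at a time. The forecaster reasoned that the oxygen on C8 should polarize the alkene. It argued that C8 would then pair early with C5. The forecaster thought that acylated N4 would be less reactive and would close onto C7 later. The forecaster expected C5-C8 to be appreciably shorter than N4-C7 at the transition state. For the height of the barrier, it reasoned that the trifluoromethoxy group should be a weak donor. It also reasoned that acylation of N4 should lower the reactivity of partner A. Both effects should push the barrier up, but the forecaster still judged the step reachable thermally. With one bond expected to run ahead and the ring only partly closed, the transition state should sit at a central position on the path.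

That is the forecast. I turn to the calculation and take the geometry before any energy.

The optimised saddle point has C5-C8 measuring 2.17 Å at the transition state.

The forecast of 2.20 Å for C5-C8 came out 0.03 Å too long, which counts as a hit.

Across the ring from that contact, the same structure has N4-C7 measuring 2.31 Å.

The forecast of 2.45 Å for N4-C7 came out 0.14 Å too long, which counts as a hit.

For scale, the finished ring has C5-C8 measuring 1.53 Å at the product end of the path and N4-C7 measuring 1.47 Å.

Next I want bonding, and I fix my terms. By bond order is meant the Wiberg bond order in the IAO basis, by charge the IAO charge, at B3LYP-D3(BJ)/def2-SVP. The saddle point carries a bond order of 0.36 for C5-C8 at the transition state and a bond order of 0.28 for N4-C7. The two bonds drawn double on the left stand at a bond order of 1.41 for C5-N2 and a bond order of 1.52 for C8-C7.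

How far have the new bonds come? C5-C8 has made 37% of its change in bond order, and N4-C7 has made 29% of its change in bond order. The two forming bonds have made 33% of their change in bond order on average. The blind forecast that the transition state would be central does not hold: this is an early transition state.

I check the form of the path as well. The path runs in one stage, with a synchronicity of 0.88 at the transition state.

What happens to the charge on the nitrogen end? N4 carries -0.40 e on N4 at the reactant end of the path and -0.33 e on N4 at the transition state.

Which pair of frontier orbitals sits closer? The gap from the HOMO of partner B to the LUMO of partner A at B3LYP-D3(BJ)/def2-SVP, 5.3 eV, is smaller than the gap from the HOMO of partner A to the LUMO of partner B at B3LYP-D3(BJ)/def2-SVP, 6.2 eV.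

Energies come now, so I settle the convention. Energies are given in free energy (harmonic, 1 M) at ωB97M-V/def2-TZVP//B3LYP-D3(BJ)/def2-SVP in the gas phase and a barrier is counted from the complex of the two partners, unless something else is named. This step's numbers are for its exo transition state, which lies above the endo one.

I begin with the balance at the saddle point. The electronic distortion energy of partner A at B3LYP-D3(BJ)/def2-SVP in the gas phase, 14.0 kcal/mol, is larger than that of partner B, 10.0 kcal/mol. Against these costs stands an electronic interaction energy of -16.2 kcal/mol between the two distorted partners at the transition state at B3LYP-D3(BJ)/def2-SVP in the gas phase.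

Then I go to the far end of the step. The ring closes with a reaction energy that comes to -32.8 kcal/mol in free energy (harmonic, 1 M) between the minima at the two ends of the path at ωB97M-V/def2-TZVP//B3LYP-D3(BJ)/def2-SVP in the gas phase.

One question remains: how high is the climb from the complex? One set of structures, the saddle point and the minima on both sides as optimised at B3LYP-D3(BJ)/def2-SVP, gives a barrier in free energy (harmonic, 1 M) above the complex of the two partners in the gas phase of 16.3 kcal/mol at B3LYP-D3(BJ)/def2-SVP, 18.4 kcal/mol at B3LYP-D3(BJ)/def2-TZVP, 20.2 kcal/mol at M06-2X/def2-TZVP, 17.9 kcal/mol at ωB97X-D/def2-SVP and 19.4 kcal/mol at ωB97M-V/def2-TZVP.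

The blind forecast of 22.0 kcal/mol for the barrier in free energy (harmonic, 1 M) above the complex of the two partners at ωB97M-V/def2-TZVP//B3LYP-D3(BJ)/def2-SVP in the gas phase came out 2.6 kcal/mol too high.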